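Start with what both reactions share. The reacting frame is identical in each, and the phenyl partner displays it: `C[C:6](C)=[CH:1][CH2:8][O:4][S@:9](=O)c1ccccc1`. C6 carries two methyl groups and a double bond to C1, C1 is joined to the methylene carbon C8, C8 to O4, and O4 to S9, which also holds a second oxygen. The step as drawn for the phenyl member is `C[C:6](C)=[CH:1][CH2:8][O:4][S@:9](=O)c1ccccc1>>C[C:6](C)([CH:1]=[CH2:8])[S@@:9](=O)(c1ccccc1)=[O:4]`. Reading it the way I read any rearrangement, I follow the atoms around. C6-S9 forms and C8-O4 breaks in the same step. C1-C8 rises to a double bond, C6-C1 drops to a single bond, and O4-S9 rises to a double bond. Oxygen O4 stays on sulfur, and the sulfur ends up on C6, at the other end of the allyl unit from where the oxygen started.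

The one change is the group on S9: phenyl in one member, cyclopropyl in the other. It sits directly on an atom that gains a bond. What does swapping that group do to the barrier? Does the bond at S9 look any different at the transition state? And what about C8-O4, on the other side of O4?

For the energies that come next, unless the sentence names something else, read every energy as electronic energy at ωB97M-V/def2-TZVP on geometries from B3LYP-D3(BJ)/def2-SVP in the gas phase and every barrier as measured from the reactant at its lowest located minimum. In the calculation, going from the cyclopropyl member to the phenyl member lowers the barrier in electronic energy above the reactant at its lowest located minimum at ωB97M-V/def2-TZVP//B3LYP-D3(BJ)/def2-SVP in the gas phase by 1.7 kcal/mol, from 33.6 kcal/mol to 31.9 kcal/mol.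

Now the two transition states, where in each member the reacting atoms form a ring of five atoms. For the bonds and atoms in that ring, charges are IAO charges and bond orders are Wiberg bond orders in the IAO basis, at B3LYP-D3(BJ)/def2-SVP. C6-S9 is the bond to look at now, on the very atom that carries the change. The computed structures give this comparison: the two members are about the same in the C6-S9 distance, the charge on C6, the charge on C8, the charge on O4 and the charge on S9, all at the transition state.

Next comes C8-O4, the bond that breaks. The optimised phenyl structure has 2.57 Å for C6-S9 and 2.05 Å for C8-O4 at the transition state of the phenyl member, and C8-O4 is further along than C6-S9 at the transition state of the phenyl member. The optimised cyclopropyl structure has 2.56 Å for C6-S9 and 2.08 Å for C8-O4 at the transition state of the cyclopropyl member. At the transition state of the cyclopropyl member, C8-O4 is further along than C6-S9.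

Where on the path do these saddle points stand? The transition state is central in both members.

And where does the step end? At the sulfones, and the reaction energy in electronic energy between the reactant and the product, each at its lowest located minimum at ωB97M-V/def2-TZVP//B3LYP-D3(BJ)/def2-SVP in the gas phase for the cyclopropyl member, -12.0 kcal/mol, and that for the phenyl member, -12.8 kcal/mol, are about the same.

One more pair of barriers remains to set beside the first, from the method that supplied the geometries: the barrier in electronic energy above the reactant at its lowest located minimum at B3LYP-D3(BJ)/def2-SVP in the gas phase for the cyclopropyl member, 32.1 kcal/mol, is higher than that for the phenyl member, 30.6 kcal/mol.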